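What can be read off the drawings before any number is asked for? One partner, `Br/[CH:7]=[CH:6]/[CH:2]=[CH2:8]`, is a chain of four carbons, C7, C6, C2 and C8, with a bromine on the end carbon C7 and nothing but hydrogens on the other end, C8. The other partner, `N#C/[CH:5]=[CH:9]/C#N`, has a double bond between C5 and C9, and each of these two carbons bears one cyano group, the two groups lying on opposite sides of that double bond.

Which bonds have to change? Two bonds form: C8-C5 closes at the unsubstituted end of the chain, and C7-C9 closes at the end that bears the bromine. Within the chain, C8-C2 drops to a single bond, C6-C7 drops to a single bond, and C2-C6 rises to a double bond. C5-C9 drops to a single bond as well. The reacting atoms form a ring of six atoms at the transition state, on either route.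

Where, then, is the fork? The list of bonds is the same on both sides. Path 1 ends at `N#C[C@H:9]1[C@H:7](Br)[CH:6]=[CH:2][CH2:8][C@@H:5]1C#N` and path 2 at `N#C[C@@H:9]1[C@H:7](Br)[CH:6]=[CH:2][CH2:8][C@H:5]1C#N`. The two drawings differ in the descriptors at C5 and C9, while the carbon with the bromine is drawn alike.

What would one say with the structures alone? The forecaster reasoned that each route would put exactly one cyano group in the endo position. It thought that in path 1 this would be the cyano group on C5, and in path 2 the one on C9. The forecaster expected the bond at the bromine-bearing end to be the longer and later of the two new bonds. It reasoned that an endo cyano group on C5 could engage the chain closely at the end where bonding would be further on. The forecaster thought that in path 2 the contact would be weaker and that the lone pairs of the bromine would repel the neighbouring nitrile. The forecaster expected that path 1 would have the lower barrier.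

An energy is now needed, and its convention has to be fixed: what follows is electronic energy at ωB97M-V/def2-TZVP on geometries from B3LYP-D3(BJ)/def2-SVP in the gas phase wherever nothing else is named, with each barrier counted from the separated molecules. On the two barriers, the blind forecast that path 1 would have the lower barrier does not hold: the barrier in electronic energy above the separated molecules at ωB97M-V/def2-TZVP//B3LYP-D3(BJ)/def2-SVP in the gas phase on path 2, 16.9 kcal/mol, and that on path 1, 16.9 kcal/mol, are about the same.

How wide is the gap, stated by itself? In the calculation, the barrier in electronic energy above the separated molecules at ωB97M-V/def2-TZVP//B3LYP-D3(BJ)/def2-SVP in the gas phase of path 1 and that of path 2 lie 0.0 kcal/mol apart, which counts as about the same. As for a ranking, path 1 and path 2 lie too close to name a winner.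

Does the answer hang on the level of the energy? At the geometry's own level, the barrier in electronic energy above the separated molecules at B3LYP-D3(BJ)/def2-SVP in the gas phase on path 2, 11.4 kcal/mol, and that on path 1, 11.1 kcal/mol, are about the same.

What lies beyond the saddle points? Path 1 shows a reaction energy on path 1 of -46.3 kcal/mol in electronic energy between the separate, relaxed molecules of the two sides at ωB97M-V/def2-TZVP//B3LYP-D3(BJ)/def2-SVP in the gas phase. Path 2 shows a reaction energy on path 2 of -47.3 kcal/mol in electronic energy between the separate, relaxed molecules of the two sides at ωB97M-V/def2-TZVP//B3LYP-D3(BJ)/def2-SVP in the gas phase.

What do the two transition states look like from inside? A definition comes before any such reading: the bond orders are of Wiberg's kind, in the IAO basis and the charges are IAO charges, at B3LYP-D3(BJ)/def2-SVP. On position along the route, the transition state is early in both paths. Across the reacting atoms, the two paths are about the same in the mean share of their change in bond order that the two forming bonds have made, the charge on C8, the charge on C7, the charge on C5 and the charge on C9, all at the transition state.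

Is there anything left in which they differ? For the pair of new bonds, C8-C5 and C7-C9 are about equally far along at the transition state of path 2. For the evenness of all six changes, the synchronicity at the transition state of path 2, 0.94, is larger than that at the transition state of path 1, 0.87.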